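In `C[CH3:7].[H]/N=[C-:9]/[NH+:8]=[N:3]\[H]>>[H]/N=[C:9](/[NH:8][NH2:3])[CH2:7]C`, a methyl group sits on the reacting carbon C7, while an imino group and N8 sit on the reacting carbon C9. What changes in this step is this: a carbon-carbon bond forms, a hydrogen-nitrogen bond forms, a carbon-hydrogen bond breaks and a nitrogen-nitrogen double bond becomes a single bond; the class of this step holds steps that start from two molecules, taken from a public data set and computed anew, that share one pattern of such changes with it. The sorting looks at the changing bonds and at which of them share an atom, at nothing beyond in the molecules; the members hold up to 9 non-hydrogen atoms.

One partner is ethane: C7 is one of its two carbons and carries three hydrogens, H7 among them. The other partner is an open chain of one carbon and three nitrogens, running from the imino nitrogen through C9 and N8 to N3. As drawn, this chain has a negative formal charge at C9 and a positive formal charge at the neighbouring N8, and it is neutral overall. C9 carries the imino group and N8, and it has no hydrogen. N8 and N3 are joined by a double bond, and each carries one hydrogen. Between the two molecules, C7-C9 forms. H7 leaves C7 for N3: C7-H7 breaks and N3-H7 forms. N8-N3 drops to a single bond. The formal charges at C9 and N8 are gone from the product, where C9 bears an ethyl group and N3 bears two hydrogens, the former H7 among them.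

Counted from the separated molecules: electronic energies, gas phase, geometries from B3LYP-D3(BJ)/def2-SVP throughout. At M06-2X/def2-TZVP this step's barrier is 20.2 kcal/mol, at ωB97M-V/def2-TZVP 20.5 kcal/mol: a move by +0.3 kcal/mol. Of its class 44 steps are computed alike: for them that move has a median of -0.9 kcal/mol, and eight of ten lie between -1.4 kcal/mol and -0.1 kcal/mol: this step lies over the upper end of that span. An estimate for a next step of the class computed alike: its barrier at M06-2X/def2-TZVP and the class's median on top, 0.8 kcal/mol either way, for the barrier at ωB97M-V/def2-TZVP; eight of ten or more of the counted steps bear that out. If nothing is added, this step's barrier at M06-2X/def2-TZVP is 0.3 kcal/mol off the one at ωB97M-V/def2-TZVP; with the median added the sum reads 19.3 kcal/mol and misses by 1.2 kcal/mol: outside the allowance; for this one step adding the median widens the miss. This step is one of the 44 steps counted.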